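The forecaster could see the structures of both molecules and the bonds that change, and it could see no energy, length or charge from the calculation. The reaction as drawn is `F[C:5]([CH:4]=[CH2:6])=[CH2:9].CN(C)C(=O)C[CH:8]=[O:1]>>CN(C)C(=O)C[C@@H:8]1[CH2:6][CH:4]=[C:5](F)[CH2:9][O:1]1`. As drawn, from left to right, this step is a hetero-Diels-Alder reaction of a diene with a heterodienophile. Partner A is `[CH2:6]=[CH:4][C:5](=[CH2:9])F`, which bears C4, C5, C6 and C9, and partner B is `CN(C)C(=O)C[CH:8]=[O:1]`, which bears O1 and C8.

Reading the drawing atom by atom, partner A is a chain of four carbons: C6 and C9 are its methylene ends, C4 carries one hydrogen, and C5 carries the fluorine. Partner B holds the aldehyde group, with C8 double-bonded to O1, and a methylene links C8 to the carbonyl carbon of the dimethylamide group. Two bonds form, C6-C8 and C9-O1, and they close a six-membered ring of O1, C8, C6, C4, C5 and C9. In that ring C4-C5 rises to a double bond. C6-C4 drops to a single bond, C5-C9 drops to a single bond, and C8-O1 drops to a single bond.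

The forecaster reasoned that an aldehyde would be a poorer dienophile than an activated alkene. It reasoned that the dimethylamide group would give the carbonyl scant activation because the two were not conjugated. The fluorine on C5 was thought to raise the electron density at C9. The forecaster argued that C9 would bond to oxygen and not to the electrophilic carbonyl carbon, so it expected a mismatch of polarisation that should not lower the barrier much. The forecaster inferred a figure for the barrier from these points. For the geometry, the forecaster reasoned that the diene end would attack the carbonyl carbon first, and it expected C6-C8 to be the shorter of the two forming bonds. It reasoned that both bonds would stand between contact distance and their final single-bond lengths, so the transition state should be central.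

How high is the climb to the saddle point? What follows is electronic energy at ωB97M-V/def2-TZVP on geometries from B3LYP-D3(BJ)/def2-SVP in the gas phase, with each barrier counted from the separated molecules, wherever nothing else is named. Level after level on the same structures (the saddle point and the minima on both sides, from B3LYP-D3(BJ)/def2-SVP), the barrier in electronic energy above the separated molecules in the gas phase reads 18.2 kcal/mol at B3LYP-D3(BJ)/def2-SVP, 24.0 kcal/mol at B3LYP-D3(BJ)/def2-TZVP, 17.0 kcal/mol at PBE0-D3(BJ)/def2-SVP, 25.3 kcal/mol at ωB97X-D/6-311+G(d,p) and 25.9 kcal/mol at ωB97M-V/def2-TZVP. The blind forecast of 27.5 kcal/mol for the barrier in electronic energy above the separated molecules at ωB97M-V/def2-TZVP//B3LYP-D3(BJ)/def2-SVP in the gas phase turned out 1.6 kcal/mol too high, which counts as a hit. For the overall change, the calculation has a -26.8 kcal/mol reaction energy at ωB97M-V/def2-TZVP//B3LYP-D3(BJ)/def2-SVP in the gas phase, in electronic energy, between the separate, relaxed molecules of the two sides.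

The saddle point itself has a single imaginary frequency of 581i cm-1, and along the path the bonds change in one stage. Now the carbon-carbon contact: the optimised structure has C6-C8 measuring 2.01 Å at the transition state. The forecast of 2.08 Å for C6-C8 turned out 0.07 Å too long, which counts as a hit. The carbon-oxygen contact comes next, with C9-O1 measuring 2.06 Å. The forecast of 2.22 Å for C9-O1 turned out 0.16 Å too long. The finished ring has C6-C8 measuring 1.54 Å at the product end of the path and C9-O1 measuring 1.41 Å.

How far have the bonds come at the saddle point? Bond orders are Wiberg bond orders in the IAO basis and charges are IAO charges, at B3LYP-D3(BJ)/def2-SVP. The new ring bonds show a bond order of 0.50 for C6-C8 at the transition state and a bond order of 0.35 for C9-O1. Along the carbon chain of partner A stand a bond order of 1.38 for C4-C5, a bond order of 1.39 for C6-C4 and a bond order of 1.44 for C5-C9, and the aldehyde group of partner B has a bond order of 1.42 for C8-O1. Between the partners, partner A has given up 0.23 e of charge at the transition state, and partner B has taken up 0.23 e of charge at the transition state. C6-C8 stands at 50% of its change in bond order at the transition state, and C9-O1 stands at 35% of its change in bond order. The two forming bonds have made 43% of their change in bond order on average. On the look of the saddle point, the blind forecast that the transition state would be central holds: the saddle point is central.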